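The reactant end of the path holds two neutral molecules, and the reaction as drawn runs `CC(=O)C[S:5]C.Fc1ccc([CH2:8][Cl:7])cc1>>CC(=O)C[S@@+:5](C)[CH2:8]c1ccc(F)cc1.[Cl-:7]`. The left-hand molecule is a sulfide: S5 has two single bonds to carbon, one to a methyl group and one to a methylene carbon that is joined in turn to a ketone carbonyl. The right-hand molecule has a benzene ring with fluorine at one position and, opposite it, the methylene carbon C8, which carries Cl7. Neither S5 nor C8 bears a formal charge on this side of the drawing.

As drawn, from left to right, this step is a bimolecular alkylation of a sulfide by an alkyl halide to a sulfonium salt.

On the product side of the drawing, S5 is bonded to three different carbon groups and bears a positive formal charge, and Cl7 stands alone as a chloride anion. Reading the two sides against each other gives the bonds that change: S5-C8 forms and C8-Cl7 breaks. C8 is the atom shared by these two bonds. The ketone carbonyl, the fluorine and the ring appear on both sides as drawn.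

Three atoms carry the story, S5, C8 and Cl7, and their bonds are what the numbers below follow. These numbers need a common footing. Barriers are counted from the complex of the two partners; unless something else is named they are given in electronic energy, in a conductor-like polarizable continuum model of acetonitrile, at B3LYP-D3(BJ)/ma-def2-SVP (with p functions on hydrogen); the geometries were optimised in that medium too. The charges are IAO charges and the bond orders are of Wiberg's kind, in the IAO basis.

Where on the path does the transition state lie? The transition state lies at 51% of the stretch of the path in which the bonds change. The atoms to watch are C8, S5 and Cl7, and with them the distances from C8 to the other two: at 49% of the stretch of the path in which the bonds change the electronic energy at B3LYP-D3(BJ)/ma-def2-SVP (with p functions on hydrogen) in a conductor-like polarizable continuum model of acetonitrile is 12.3 kcal/mol above the complex of the two partners, with S5-C8 at 2.61 Å (bond order 0.29), C8-Cl7 at 2.56 Å (0.30).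

How high is the barrier of this step? The calculation comes to a barrier of 12.2 kcal/mol in electronic energy above the complex of the two partners at B3LYP-D3(BJ)/ma-def2-SVP (with p functions on hydrogen) in a conductor-like polarizable continuum model of acetonitrile. Beside it stands a barrier of 23.0 kcal/mol in electronic energy above the complex of the two partners at ωB97M-V/def2-TZVP//B3LYP-D3(BJ)/ma-def2-SVP (with p functions on hydrogen) in a conductor-like polarizable continuum model of acetonitrile.

Do the two bonds change together, or one after the other? Along the path C8-Cl7 changes before S5-C8. C8-Cl7 reaches half of its change at 35% of the stretch of the path in which the bonds change, and S5-C8 reaches half of its change at 65% of that stretch. Along the path the bonds change in one stage.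

Which of the two has come further at the transition state? At the transition state, C8-Cl7 is further along than S5-C8.

And how far have the two come between them at that point? The two forming and breaking bonds have made 52% of their change in bond order at the transition state, on average: by that measure (under 40% early, over 60% late) it is central; where it lies on the way, in per cent of the stretch, is another measure.

Now read S5-C8 and C8-Cl7 once again: at 76% of the stretch of the path in which the bonds change the electronic energy at B3LYP-D3(BJ)/ma-def2-SVP (with p functions on hydrogen) in a conductor-like polarizable continuum model of acetonitrile is 9.9 kcal/mol above the complex of the two partners, with S5-C8 at 2.29 Å (bond order 0.58), C8-Cl7 at 2.86 Å (0.10).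

The point at 76% of that stretch is not the path's end: its energy stands 13.3 kcal/mol above the minimum at the product end of the path. The calculation gives a reaction energy of -3.4 kcal/mol in electronic energy between the minima at the two ends of the path at B3LYP-D3(BJ)/ma-def2-SVP (with p functions on hydrogen) in a conductor-like polarizable continuum model of acetonitrile.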